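`[Pd+:1]<-1([C@@H:6]([CH2:5]c2ccc(c(c2[C@@H](Oc2ccnc(C3CC3)c2)C)Cl)F)C(=O)OC)<-[P:4](c2c([P:3]1(C)C)cccc2)(C)C`

Our organic partner is an alkyl chain held to Pd1 through C6, the carbon that carries a methyl ester. Its neighbour C5 carries H5, a second hydrogen and a benzene ring, and that ring bears fluorine, chlorine and a side arm: a carbon with a methyl group and an ether oxygen leading to a pyridine with a cyclopropyl group. Here is the step: `[Pd+:1]<-1([C@@H:6]([CH2:5]c2ccc(c(c2[C@@H](Oc2ccnc(C3CC3)c2)C)Cl)F)C(=O)OC)<-[P:4](c2c([P:3]1(C)C)cccc2)(C)C>>[PdH+:1]<-1<-2(<-[CH:6](=[CH:5]1c1ccc(F)c(Cl)c1[C@H](C)Oc1ccnc(c1)C1CC1)C(=O)OC)<-[P:3](c1c([P:4]2(C)C)cccc1)(C)C`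

The step is the loss of a beta hydrogen from a cationic palladium alkyl to the metal. In the starting complex Pd1 carries bis(dimethylphosphino)benzene, with a benzene ring joining P3 and P4 and methyl groups on each phosphorus. OrbMol v2 (a neural network potential) supplied both geometries and energies. As drawn, Pd1-H5 forms, and C5-H5 breaks; C5 joins Pd1 as part of the bound alkene. The ester remains on C6 and the aryl ring remains on C5 from start to end.

The drawing leaves us some questions. Does the metal touch H5 before the step begins? The drawing leaves it out, but at the start H5 and C5 are already held by Pd1, an agostic contact. What stands across from what on the metal? At the start C6 stands across Pd1 from P3, at the end the former H5 from P4; rearranged forms were left out. How do the groups lie on the alkene? At the end the two groups on the bound alkene stand on opposite sides of the double bond. Is anything balancing the charge? The whole carries one positive charge, and no counterion was included.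

Now we follow the shape. How far does H5 travel before the metal has it? In the starting form C5-H5 is 1.19 Å, at the top of the barrier 1.73 Å, and at the top of the barrier Pd1-H5 is 1.59 Å, in the final form 1.57 Å. Does C5 stay within reach of the metal while H5 leaves? Pd1-C5 is 2.34 Å in the starting form and 2.30 Å at the top of the barrier, and Pd1-C6 is 2.16 Å at the top of the barrier, against 2.05 Å in the starting form and 2.27 Å in the final form. What happens to the bond between C6 and C5? C6-C5 goes from 1.49 Å through 1.41 Å at the top of the barrier to 1.37 Å. How do the phosphorus atoms respond? In the starting form Pd1-P4 is 2.24 Å, at the top of the barrier 2.32 Å, in the final form 2.35 Å, and Pd1-P3 stands at 2.27 Å at the top of the barrier, against 2.33 Å in the starting form and 2.23 Å in the final form. What about the angle at the metal? In the starting form the angle C6-Pd1-P4 is 97°, at the top of the barrier 97°, in the final form 91°.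

OrbMol v2 was fitted to ωB97M-V/def2-TZVPD; a small network taught at this level on similar steps corrected the electronic energies. How steep is the climb, then, and where does it end? Gas-phase electronic energy is meant, counted from the starting form, unless said otherwise. We find a climb of 5.0 kcal/mol in electronic energy to the saddle point, and a barrier of 3.2 kcal/mol in free energy (298 K, one atmosphere, Grimme's treatment of low modes). A single starting conformer stands behind the barrier. The step ends 2.6 kcal/mol above its start in electronic energy, and in free energy at 298 K, end minus start is 1.5 kcal/mol. Thermal terms come from the potential without the correction. One barrier of the step, forward or back, is near the error of the method. The electronic energies include no zero-point energy, while a hydrogen moves in this step. Just this one step of the cycle was computed.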